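An aryl ring with two fluorine atoms and a ketene unit flank the carbonyl group of one molecule, and a methyl group sits on the triple bond of the other, in `Fc1cc(F)cc([C:5]([CH:7]=[C:3]=[O:4])=[O:6])c1.C[C:1]#[CH:2]>>C[c:1]1[o:6][c:5](-c2cc(F)cc(F)c2)[cH:7][c:3](=[O:4])[cH:2]1`. As drawn, from left to right, this step is a [4+2] cycloaddition of an alpha-oxoketene with an alkyne to a 4H-pyran-4-one.

The alpha-oxoketene `[O:4]=[C:3]=[CH:7][C:5](=[O:6])c1cc(F)cc(F)c1` is built on a chain of three carbons. C5 is the carbonyl carbon: it carries O6 by a double bond and, on its other side, the aryl ring, whose two fluorine atoms stand meta to the ring carbon attached to C5. C7 is the central carbon of the chain and bears one hydrogen. C3 is the ketene carbon, doubly bonded both to C7 and to O4. The alkyne `[CH:2]#[C:1]C` is propyne: C1 carries the methyl group, and C2, the other end of the triple bond, carries one hydrogen.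

The stretch O6, C5, C7, C3 has four atoms, and its two ends are the atoms that meet the alkyne. O6-C1 forms at the carbon with the methyl group, and C3-C2 forms at the carbon with the hydrogen. Inside the stretch, O6-C5 drops to a single bond, C5-C7 rises to a double bond and C7-C3 drops to a single bond. The triple bond C1-C2 becomes a double bond.

New in the product `C[c:1]1[cH:2][c:3](=[O:4])[cH:7][c:5](-c2cc(F)cc(F)c2)[o:6]1` is a six-membered ring with O6 as its one ring oxygen, the methyl group on C1, the aryl ring on C5, and O4 on C3, the ring carbon opposite O6.

On geometries from B3LYP-D3(BJ)/def2-SVP throughout: electronic energies in the gas phase, with barriers from the separated molecules. Between B3LYP-D3(BJ)/def2-SVP and ωB97M-V/def2-TZVP this step's barrier moves by +7.7 kcal/mol: from 11.7 kcal/mol to 19.4 kcal/mol. For that change the class's median is +7.3 kcal/mol over 47 steps computed alike; eight of ten lie between +6.1 kcal/mol and +8.3 kcal/mol; this step lies inside that span. What to allow for on a next step of this class computed alike: 1.2 kcal/mol around the barrier at B3LYP-D3(BJ)/def2-SVP with the class's median added, as in eight of ten or more of these steps. For this step the sum is 19.0 kcal/mol and the barrier at ωB97M-V/def2-TZVP 19.4 kcal/mol: 0.4 kcal/mol apart, within the allowance.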